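Student: When someone quotes the barrier of this reaction, is that one fixed number?

Tutor: Let us begin with the bonds that have to be made and broken in the step as drawn, `COC(=O)C[N+:7](=[CH2:3])[O-:6].CN(C)/[CH:9]=[CH:1]/C#N>>COC(=O)C[N:7]1[CH2:3][C@@H:1](C#N)[C@H:9](N(C)C)[O:6]1`. Two bonds form: C3-C1 and O6-C9. No bond is drawn as breaking outright, but C3-N7 drops to a single bond and C1-C9 drops to a single bond.

Now look at where those changes happen. In the first molecule, C3 is a methylene end double-bonded to N7. N7 carries the positive charge and a methylene arm ending in the ester group, and O6 carries the negative charge. In the second molecule, C1 bears the cyano group and C9 bears the dimethylamino group. The new bonds join these two molecules at both ends, so a ring of five atoms closes: N7, C3, C1, C9 and O6.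

As drawn, from left to right, this step is a 1,3-dipolar cycloaddition of a nitrone to an alkene.

That leaves three questions open. How high is the saddle point between the two ends? Does that height stay put when the energy method changes? Where does the step finish?

To answer the first, we need a convention: the level is ωB97M-V/def2-TZVP//B3LYP-D3(BJ)/def2-SVP in the gas phase, the energies are given in electronic energy and a barrier is counted from the separated molecules, unless something else is named. The exo transition state, with its ring of five reacting atoms, has a barrier of 10.2 kcal/mol at ωB97M-V/def2-TZVP//B3LYP-D3(BJ)/def2-SVP in the gas phase, in electronic energy, above the separated molecules.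

For the second question, keep the geometries and swap the energy method: one set of structures, the saddle point and the minima on both sides as optimised at B3LYP-D3(BJ)/def2-SVP, gives a barrier in electronic energy above the separated molecules in the gas phase of 4.6 kcal/mol at B3LYP-D3(BJ)/def2-SVP, 11.9 kcal/mol at M06-2X/def2-TZVP, 4.0 kcal/mol at PBE0-D3(BJ)/def2-SVP, 9.0 kcal/mol at PBE0-D3(BJ)/def2-TZVP and 10.2 kcal/mol at ωB97M-V/def2-TZVP. Now compare each result with the method that produced the geometries. For the first comparison, going from B3LYP-D3(BJ)/def2-SVP to M06-2X/def2-TZVP//B3LYP-D3(BJ)/def2-SVP, in electronic energy in the gas phase, raises the barrier, counted from the separated molecules, by 7.3 kcal/mol. Next, going from B3LYP-D3(BJ)/def2-SVP to PBE0-D3(BJ)/def2-TZVP//B3LYP-D3(BJ)/def2-SVP, in electronic energy in the gas phase, raises the barrier, counted from the separated molecules, by 4.4 kcal/mol. The remaining comparison stays with the small basis set: going from B3LYP-D3(BJ)/def2-SVP to PBE0-D3(BJ)/def2-SVP//B3LYP-D3(BJ)/def2-SVP, in electronic energy in the gas phase, moves the barrier, counted from the separated molecules, by 0.6 kcal/mol: the two values count as about the same.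

That brings us to the finish of the step. The step shows a reaction energy of -8.0 kcal/mol at B3LYP-D3(BJ)/def2-SVP in the gas phase, in electronic energy, between the minima at the two ends of the path. It also shows a reaction energy of -17.1 kcal/mol at ωB97M-V/def2-TZVP//B3LYP-D3(BJ)/def2-SVP in the gas phase, in electronic energy, between the minima at the two ends of the path.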